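A: The forecaster saw the structures, the bonds that change and what was asked, and it saw no number of the calculation.

B: Then show me what it saw.

A: `c1ccccc1-n1c(=O)c2[c:4]([Cl:9])ccn2nc1[C@@H]1CCN1c1nc(ncc1C#N)N.c1cc(F)cc[c:2]1[O-:7]>>c1(nc(N2CC[C@H]2c2nn3c([c:4]([O:7][c:2]4ccc(F)cc4)cc3)c(n2-c2ccccc2)=O)c(C#N)cn1)N.[Cl-:9]`

B: Read the drawing for me.

A: In the substrate C4 bears Cl9, and O7 of the 4-fluorophenoxide carries the negative charge. In the product O7 is bonded to both C4 and C2, and Cl9 stands alone as chloride. C4-O7 forms and C4-Cl9 breaks.

B: What kind of step is that?

A: The drawing shows an attack of an anion on a halogen-bearing aromatic carbon.

B: What did the forecaster make of C4?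

A: The forecaster judged C4 a poor electrophile. It thought the bridgehead nitrogen would make the pyrrole ring electron rich. It argued that the main help should come from the lactam carbonyl on the neighbouring ring-fusion carbon. The forecaster pictured attack at C4 pushing charge onto that carbon and then onto the carbonyl oxygen.

B: And the nucleophile?

A: The forecaster judged the anion a modest nucleophile because the para fluorine and the aryl ring would delocalise its charge. It reasoned that the attacked ring would pay a price at the transition state, and that the anion would lose the stabilisation it had beside the substrate. The forecaster drew its barrier from these costs.

B: What shape did it give the transition state?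

A: The forecaster pictured C4 strongly pyramidalised there. C4-O7 should be largely formed but long, and C4-Cl9 should be stretched from its length in the reactant.

B: What stands behind the numbers?

A: Both energies and geometries stem from OrbMol v2, which is a neural network potential. The measure is gas-phase free energy (298 K, 1 atm, Grimme's treatment of low modes), from the partners' complex.

B: How high is the step?

A: This step carries a 30.8 kcal/mol barrier. The blind forecast of 24.0 kcal/mol for the barrier was 6.8 kcal/mol too low. The start is one located arrangement of the partners, in one conformer, which need not be the lowest.

B: And the energy between the two sides?

A: The step has a reaction energy that comes to -14.2 kcal/mol from one end of the path to the other, the products staying together as one complex.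

B: How far have the bonds changed at the saddle point?

A: Wiberg bond orders and charges come from GFN2-xTB. The computation shows C4-O7 with a bond order of 0.45 at the saddle, C4-Cl9 with a bond order of 0.92 and C2-O7 with a bond order of 1.21.

B: Has charge moved between the partners?

A: The substrate has taken up electron density at the transition state, and the 4-fluorophenoxide has given up electron density at the saddle point.

B: Now the lengths, with the bond that forms.

A: The product shows C4-O7 at 1.37 Å at the end of the path, and the saddle point shows C4-O7 at 1.80 Å in the transition state. The guess of 1.85 Å for C4-O7 turned out 0.05 Å too long.

B: And the bond to chlorine?

A: The reactant shows C4-Cl9 measuring 1.72 Å at the reactant end of the path, and the saddle point shows C4-Cl9 at 1.77 Å in the transition structure. The guess of 2.05 Å for C4-Cl9 proved 0.28 Å too long. The potential aims to copy ωB97M-V with def2-TZVPD. The energy of the saddle point was lowered by three tenths of a kcal/mol, to match DFT on steps of this kind.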